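The structure under discussion is `c1ccc(N/[C:5](=[N:3]\C#N)[N:1]2[CH2:7][C@@H:8]([c:4]3ccccc3)[N:9]([CH2:6][CH2:2]2)C(=O)Cn2nc(C)cc2)c(c1)C`. Begin at the methyl group on the pyrazole ring and walk inward. A ring nitrogen of the pyrazole carries a methylene group, that methylene carries a carbonyl carbon, and the carbonyl forms an amide with N9 of a piperazine ring. From N9 the ring runs through C6, C2, N1, C7 and C8 and returns to N9. The stereocentre C8 carries a phenyl ring through C4, while C6, C2 and C7 bear hydrogens alone. At the far side, N1 is bonded to C5 of a cyanoguanidine. C5 also holds an amino nitrogen bearing a tolyl ring, with its methyl group beside the point of attachment, and a double bond to N3, which carries the nitrile.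

The step is a piperazine ring leaving its chair. The amide at N9, the phenyl at C8 and the cyanoguanidine at N1 all ride on the moving atoms. The source of the energies and geometries is OrbMol v2 (a neural network potential).

The drawing leaves several matters open. Does the phenyl on C8 stand axial or equatorial in the chair? What shape does the ring reach? Does N1 stay flat or turn pyramidal, and does the cyanoguanidine tilt about N1-C5? What does the passage cost, and does the ring finish level with its start?

The chair is the one in which C4 on C8 is axial. The path starts from this chair, which need not be the lower one. The ring begins as a chair and ends as a twist-boat. The ring's puckering amplitude is 0.56 Å in the chair, 0.54 Å at the saddle point and 0.74 Å in the twist-boat. The sum of the three bond angles at N1 moves from about 360° through 359° in the transition structure to about 355°.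

The potential aims to copy ωB97M-V with def2-TZVPD.

The tilt about N1-C5, counted from flat, measures about 10° at the saddle.

Numbers mean gas-phase electronic energy, counted from the first minimum, save where noted. The path crosses a saddle point 7.6 kcal/mol above the start in electronic energy and carries 6.8 kcal/mol as the free energy of activation at 298 K (Grimme's treatment of low modes). The path started from one starting conformer.

End minus start comes to 0.6 kcal/mol in electronic energy, and the two count as level. In free energy at 298 K the end lies at 0.3 kcal/mol against the start. The opposite chair lies beyond this step and was not calculated.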